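How far have the two new ring bonds come when this pair of molecules passes its transition state, and what does the passage cost? The step as drawn is `CCOC(=O)[C:7]#[N+:8][N-:3]C.c1csc([CH:5]=[O:2])c1>>CCOC(=O)[C:7]1=[N:8][N:3](C)[C@@H:5](c2cccs2)[O:2]1`. The step drawn here, read from left to right, is a 1,3-dipolar cycloaddition of a nitrile imine to a carbonyl group. Partner A is `CCOC(=O)[C:7]#[N+:8][N-:3]C`, which bears N3, C7 and N8, and partner B is `[O:2]=[CH:5]c1cccs1`, which bears O2 and C5.

Partner A carries the ester group on C7 and a methyl group on N3. Partner B carries a thiophene ring on C5, the carbon of its carbonyl group. Two bonds must form, C7-O2 and N3-C5, so a five-membered ring closes. O2-C5 drops to a single bond, and C7-N8 goes from triple to double as drawn. Three things stay open in the drawing. Has either new bond come further than the other at the transition state? Does charge pass between the partners, and in which direction? What does it cost, in electronic energy, to bend each partner into its transition-state shape?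

The calculation locates a saddle point with a single imaginary frequency of 305i cm-1 and lengths of 2.04 Å for C7-O2 and 2.26 Å for N3-C5 at the transition state. The closed ring has C7-O2 at 1.38 Å at the product end of the path and N3-C5 at 1.49 Å. How far has each bond come? Here the bond orders are of Wiberg's kind, in the IAO basis and the charges are IAO charges, at B3LYP-D3(BJ)/def2-SVP. In these terms, the bond order of C7-O2 at the transition state, 0.27, and that of N3-C5, 0.24, are about the same. C7-O2 and N3-C5 are about equally far along at the transition state, and the two forming bonds have made 26% of their change in bond order on average at the transition state. This is an early transition state, and the path has a single stage.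

Now the direction of charge. Partner A has given up 0.08 e of charge at the transition state, and partner B has taken up 0.08 e of charge at the transition state. Turning to the frontier orbitals, the gap from the HOMO of partner A to the LUMO of partner B at B3LYP-D3(BJ)/def2-SVP, 4.5 eV, is smaller than the gap from the HOMO of partner B to the LUMO of partner A at B3LYP-D3(BJ)/def2-SVP, 5.8 eV.

The remaining questions concern energy. What follows is free energy (low modes after Grimme, 1 atm) at ωB97M-V/def2-TZVP on geometries from B3LYP-D3(BJ)/def2-SVP in the gas phase, with each barrier counted from the separated molecules, wherever nothing else is named. For the bending of the two partners, the electronic distortion energy of partner B at B3LYP-D3(BJ)/def2-SVP in the gas phase, 3.7 kcal/mol, is smaller than that of partner A, 16.5 kcal/mol. Opposite this cost stands an electronic interaction energy of -16.6 kcal/mol between the two distorted partners at the transition state at B3LYP-D3(BJ)/def2-SVP in the gas phase. How high is the pass? The calculation gives a 22.8 kcal/mol barrier above the separated molecules, in free energy (low modes after Grimme, 1 atm) at ωB97M-V/def2-TZVP//B3LYP-D3(BJ)/def2-SVP in the gas phase. The step closes with a reaction energy of -33.1 kcal/mol between the separate, relaxed molecules of the two sides, in free energy (low modes after Grimme, 1 atm) at ωB97M-V/def2-TZVP//B3LYP-D3(BJ)/def2-SVP in the gas phase.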